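Let us stand at the reactant end, where every bond is still as we draw it. On the board we have `[H]/[N:7]=[CH:2]\N` and `[H]/N=C\[NH:9][NH2:5]`. In one partner, C2 and N7 share a double bond, and C2 also carries an amino group. In the other, N9 and N5 are joined by a single bond, N9 holds H9, and N5 holds H5 along with a further hydrogen. The products are `[H]/N=C\[N:9]=[N:5]\[H]` and `N[CH2:2][NH2:7]`.

Reading across the arrow, two hydrogens change hands. C2-H9 forms and N7-H5 forms. H9-N9 breaks and H5-N5 breaks. N9-N5 rises to a double bond, and C2-N7 drops to a single bond. If we trace the reacting atoms round, C2, N7, H5, N5, N9, H9 and back to C2, we count a ring of six atoms.

What is open? Do the two hydrogens cross in one motion, or one after the other? Where on the way does the transition state lie? How high is the top?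

Before we walk, two conventions. For the energies, what follows is electronic energy at B3LYP-D3(BJ)/def2-SVP in the gas phase wherever nothing else is named, with each barrier counted from the complex of the two partners. For the bonds, bond orders are Wiberg bond orders in the IAO basis.

Now we move off the reactant end and stop at a point where it is worth looking at both hydrogens side by side, H5 between its two nitrogens and H9 between nitrogen and carbon. The calculation gives us a view there: at 25% of the stretch of the path in which the bonds change the electronic energy at B3LYP-D3(BJ)/def2-SVP in the gas phase is 38.9 kcal/mol above the complex of the two partners, with C2-H9 at 1.82 Å (bond order 0.07), N7-H5 at 1.30 Å (0.43), H9-N9 at 1.05 Å (0.83), H5-N5 at 1.38 Å (0.50).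

With those four bonds in front of us we can put the question of sequence. The calculation finds that along the path N7-H5 and H5-N5 change together. For the other hydrogen, along the path N7-H5 changes before C2-H9. Is there a resting place between the two transfers? According to the calculation, the path has a single stage.

Next we look for the top. On this walk the transition state comes at 46% of the stretch of the path in which the bonds change. For its height the calculation gives a barrier of 52.1 kcal/mol in electronic energy above the complex of the two partners at B3LYP-D3(BJ)/def2-SVP in the gas phase. On the same geometries, the second treatment gives a barrier of 60.6 kcal/mol in electronic energy above the complex of the two partners at ωB97M-V/def2-TZVP//B3LYP-D3(BJ)/def2-SVP in the gas phase.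

What remains is the product end. There we look at how the former H9 sits on C2, how the former H5 sits on N7, and how far the two nitrogens N9 and N5 stand from the hydrogens they held at the start. We also want to know what energy the pair of molecules carries at that place. The calculation shows that at 97% of the stretch of the path in which the bonds change the electronic energy at B3LYP-D3(BJ)/def2-SVP in the gas phase is 39.6 kcal/mol above the complex of the two partners, with C2-H9 at 1.12 Å (bond order 0.86), N7-H5 at 1.03 Å (0.88), H9-N9 at 1.90 Å (0.07), H5-N5 at 1.97 Å (0.05).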